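A: In `O=[C:2]=[CH2:9].C=[CH:3]N=C=N>>C=[C:3](N=C=N)[C:2](=O)[CH3:9]`, which bonds have to be made and broken, and how far does the computed barrier depend on the method used for the energy?

B: C2-C3 and C9-H3 form, C3-H3 breaks, and C9-C2 drops to a single bond. This step is classed by the bonds that change in it: a carbon-carbon bond forms, a carbon-hydrogen bond forms, a carbon-hydrogen bond breaks and a carbon-carbon double bond becomes a single bond; the other members are steps that start from two molecules, taken from a public data set and computed anew, that share this pattern. In the steps of one class the same bonds change and the same ones share an atom; the members have at most 10 non-hydrogen atoms. One molecule, `[CH2:9]=[C:2]=O`, is ketene: C2 bears a doubly bonded oxygen and a double bond to C9, and C9 bears two hydrogens. The other, `C=[CH:3]N=C=N`, is a vinyl carbodiimide: C3 bears H3, a double bond to a methylene group, and the nitrogen end of the carbodiimide chain, whose terminal nitrogen carries one hydrogen. The atoms C3 and H3 add across the double bond of ketene, with H3 going to C9 and C3 going to C2. At the saddle point C2, C3, H3 and C9 form a ring of four atoms. The product, `C=[C:3](N=C=N)[C:2]([CH3:9])=O`, is a methyl ketone: C2 bears the oxygen, C3 and C9, C9 is a methyl group that holds the former H3, and C3 bears the methylene group, the nitrogen chain and C2.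

Counted from the separated molecules: electronic energies, gas phase, geometries from B3LYP-D3(BJ)/def2-SVP throughout. From M06-2X/def2-TZVP to ωB97M-V/def2-TZVP this step's barrier goes from 56.7 kcal/mol to 56.8 kcal/mol: by +0.1 kcal/mol. Among the 86 steps of its class computed alike the median move is -0.3 kcal/mol; between -1.8 kcal/mol and +0.8 kcal/mol lie eight of ten: this step lies inside that span. In the median the class hardly moves, by -0.3 kcal/mol: what matters is the allowance; for a next step computed alike expect the barrier at ωB97M-V/def2-TZVP within 1.5 kcal/mol of its barrier at M06-2X/def2-TZVP plus the class's median: in the class itself that held for eight of ten or more of the steps. Left as it stands, this step's 56.7 kcal/mol at M06-2X/def2-TZVP lies 0.1 kcal/mol from its barrier at ωB97M-V/def2-TZVP; with the median added the sum reads 56.4 kcal/mol and misses by 0.4 kcal/mol: within the allowance; for this one step adding the median widens the miss. The 86 steps counted include this step.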